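How high is the barrier for this step? Before any energy, turn to the drawing and read it with me.

`[Au+:3]<-1(<-[C:6]2N(C=CN2C(C)C)C(C)C)<-[C:5](C)#[C:1]1c1c(c2C([C@H]([C@]3(C)CC[C@H]([C@](O3)(C)Cc2c([OH:4])c1[O:2]C)O)O)=O)O>>[Au:3](<-[C:6]1N(C=CN1C(C)C)C(C)C)[c:1]1c2c(c([OH:4])c3c(C([C@H]([C@@]4(C)O[C@@](C3)([C@@H](CC4)O)C)O)=O)c2O)[o+:2]([c:5]1C)C`

The origin of the energies and geometries is a neural network potential, OrbMol v2. What sits on the metal? At the start Au3 holds a diisopropyl imidazolylidene carbene. Besides that carbene carbon, C6, Au3 holds the alkyne C1-C5 side-on, with both carbons lending electrons together. C5 bears a methyl group, and C1 bears an aromatic ring. The whole bears one positive charge overall, with no counterion.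

Now look around that aromatic ring. The ring carbon beside the one bearing C1 holds a methoxy group, and O2 is its oxygen. The next ring carbon along holds a hydroxyl group, and H4 is the hydrogen of that hydroxyl. The other carbon beside the one bearing C1 holds a further hydroxyl group. The remaining ring positions carry a ketone and a bridged ring system with an ether oxygen and hydroxyl groups of its own.

Which atoms move? As drawn, C5-O2 forms, and Au3-C5 breaks. What happens here is the closure of a five-membered ring by a neighbouring heteroatom on a gold-bound alkyne. In the end drawing, O2 keeps its methyl group, C5 keeps its methyl group, and Au3 sits on C1 alongside the carbene carbon C6.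

What does the drawing leave open? How far has O2 reached C5 at the top of the barrier, and how much of its hold on C5 has Au3 given up by then? Does the gold settle on C1, and what becomes of the alkyne? Does the axis through the gold stay straight? Does H4 stay beside O2?

Take these in turn. C5-O2 is 1.87 Å at the top of the barrier and 1.54 Å in the final form. Au3-C5 is 2.26 Å in the starting form, 2.91 Å at the top of the barrier and 3.02 Å in the final form. Au3-C1 goes from 2.27 Å in the starting form to 2.08 Å at the top of the barrier and to 2.06 Å in the final form. The angle Au3-C1-C5 passes from 74° through 118° at the top of the barrier to 125°. C1-C5 is 1.22 Å in the starting form, 1.29 Å at the top of the barrier and 1.33 Å in the final form. In the starting form Au3-C6 is 2.04 Å, at the top of the barrier 2.05 Å, in the final form 2.06 Å. The angle C6-Au3-C1 is 178° at the top of the barrier and 179° in the final form. At the top of the barrier the distance H4···O2 measures 2.8 Å; it is 2.2 Å in the starting form and 3.8 Å in the final form.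

With the shape in hand, you can return to the opening question. OrbMol v2 was fitted to ωB97M-V/def2-TZVPD, and a small network trained at this level on similar steps corrected its electronic energies. The electronic energies hold no zero-point energy. Numbers mean gas-phase electronic energy, measured from the starting form, except where stated. The step passes through a saddle point 21.3 kcal/mol above the start in electronic energy and carries a barrier that comes to 21.9 kcal/mol in free energy (298 K, one atmosphere, low modes treated after Grimme). One initial conformer stands behind the barrier. The second minimum sits 16.5 kcal/mol above the first in electronic energy. The thermal terms were taken from the potential without the correction. In free energy at 298 K the end lies at 19.0 kcal/mol against the start. You also hold an activation barrier of 4.8 kcal/mol in electronic energy for the way back. This is a single step of the cycle, from a complex treated as formed.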